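Notes to self on a methyl shift from nitrogen to oxygen, in two versions. Written out, the 1-aminovinyl member is `C=C(N)[N+:8](N)([O-:3])[CH3:9]>>C=C(N)[N:8](N)[O:3][CH3:9]` and the isopropyl member is `CC(C)[N+:8](N)([O-:3])[CH3:9]>>CC(C)[N:8](N)[O:3][CH3:9]`.

What the drawings show: N8 is four-coordinate and carries the formal positive charge. It is bonded to the methyl carbon C9, to the oxide oxygen O3 with its formal negative charge, to an amino group, and to one further group. That further group is the only thing changed between the two members. It sits directly on N8, an atom that gives up a bond. C9-N8 breaks and C9-O3 forms, and the three reacting atoms make a three-membered ring at the saddle point. The product is a single neutral molecule in both cases.

Before any numbers, the argument from the structures alone. The forecaster reasoned that N8 would take on lone-pair character as its positive charge is given up. It thought the group on N8 should matter through how well it takes up that new electron density. The isopropyl group was expected to offer only inductive donation and nothing to delocalise into. For the 1-aminovinyl group the forecaster argued that the quaternary N8 of the reactant would have no lone pair to share with the double bond. It reasoned that such sharing could appear at the transition state, and that this should stabilise the transition state against the reactant. The forecaster judged that the effect would be limited, since the nitrogen should stay partly pyramidal and only partly aligned with the alkene.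

Conventions for the energies: barriers are counted from the reactant as the data set optimised it on its own; unless something else is named they are given in electronic energy, in the gas phase, at B3LYP-D3/TZVP. The energies are the RGD1 data set's own, at B3LYP-D3/TZVP; the set assigned each saddle point to its reaction with a trained classifier and reports no path followed from any of them at a DFT level; bond orders and charges are ours, at B3LYP-D3(BJ)/def2-SVP on the data set's geometries.

On which member comes out below the other: the blind forecast that the 1-aminovinyl member would have the lower barrier holds: the barrier in electronic energy at B3LYP-D3/TZVP in the gas phase (above the reactant as the data set optimised it on its own) for the isopropyl member, 60.1 kcal/mol, is higher than that for the 1-aminovinyl member, 58.1 kcal/mol. Put as a difference, the calculation gives that the barrier in electronic energy at B3LYP-D3/TZVP in the gas phase (above the reactant as the data set optimised it on its own) of the isopropyl member lies 2.0 kcal/mol above that of the 1-aminovinyl member.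

Now the two saddle points side by side. The varied group stands on N8. The bond to ask about next is C9-N8: C9-N8 at the transition state of the isopropyl member, 1.80 Å, is shorter than that bond at the transition state of the 1-aminovinyl member, 1.86 Å. For the other contact of the methyl carbon the calculation gives C9-O3 measuring 1.93 Å at the transition state of the 1-aminovinyl member, and beside it C9-O3 measuring 1.90 Å at the transition state of the isopropyl member.

For anything about bond orders, the bond orders are of Wiberg's kind, in the IAO basis, at B3LYP-D3(BJ)/def2-SVP on the data set's geometries. On how far the two bonds have changed: the mean share of their change in bond order that the two forming and breaking bonds have made at the transition state of the 1-aminovinyl member, 44%, and that at the transition state of the isopropyl member, 42%, are about the same. On the position of the saddle point: the transition state is central in both members. On how evenly the two bonds change: the synchronicity at the transition state of the 1-aminovinyl member, 0.85, is smaller than that at the transition state of the isopropyl member, 0.91.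

On the energy of the product side: the reaction energy in electronic energy at B3LYP-D3/TZVP in the gas phase (between the molecules of the two sides, each as the data set optimised it on its own) for the 1-aminovinyl member, -10.8 kcal/mol, and that for the isopropyl member, -10.3 kcal/mol, are about the same.

On the size of the gap: the blind forecast of 4.0 kcal/mol for the gap by which the 1-aminovinyl member would lie below the other, both barriers taken in electronic energy at B3LYP-D3/TZVP in the gas phase (above the reactant as the data set optimised it on its own), came out 2.0 kcal/mol too large, which counts as a hit.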